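`C/[C:8](CC#N)=[S+:6]\[O-:4].FC(F)(F)[C:9]#[C:7]C(F)(F)F>>C[C@@:8]1(CC#N)[S:6][O:4][C:7](C(F)(F)F)=[C:9]1C(F)(F)F`

`CC/[C:8](C)=[S+:6]/[O-:4].FC(F)(F)[C:9]#[C:7]C(F)(F)F>>CC[C@@:8]1(C)[S:6][O:4][C:7](C(F)(F)F)=[C:9]1C(F)(F)F`

The two reactions drawn here belong to one class: read from left to right, each is a 1,3-dipolar cycloaddition of a sulfine (a thiocarbonyl oxide) to an alkyne.

The cyanomethyl member and the ethyl member share the same alkyne, in which C9 and C7 are joined by a triple bond and each carries a trifluoromethyl group. They also share the same reacting unit in the sulfine: C8 is double-bonded to S6, and S6 is bonded to O4, with a formal positive charge on S6 and a formal negative charge on O4. C8 carries a methyl group in both sulfines. Two bonds form in each reaction: C8-C9 forms at one alkyne carbon, and O4-C7 forms at the other. No bond is drawn as breaking. C8-S6 drops to a single bond, and C9-C7 drops to a double bond. The formal charges on S6 and O4 are absent from the products. The one group that changes is the remaining substituent on C8: cyanomethyl in the cyanomethyl member and ethyl in the ethyl member. This group sits directly on C8, an atom that gains a new bond, and none of its own bonds is among those that form. Each product is a neutral five-membered ring running through C8, S6, O4, C7 and C9. In this ring, C7 and C9 are joined by a double bond and each keeps its trifluoromethyl group, while C8 is bonded to S6, C9, the methyl group and the varied group.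

The energies in both media rest on the geometries optimised in the gas phase; no lower barrier is named where the two lie within 1.0 kcal/mol; either member's barrier starts from the separated molecules; all barriers here are electronic energies from one level, B3LYP-D3(BJ)/def2-SVP. In the gas phase the barrier is 6.8 kcal/mol for the cyanomethyl member and 3.9 kcal/mol for the ethyl member, a gap of 2.9 kcal/mol with the ethyl member as the lower. In a conductor-like polarizable continuum model of toluene, the cyanomethyl member has a barrier of 7.8 kcal/mol and the ethyl member one of 5.0 kcal/mol, a gap of 2.8 kcal/mol with the ethyl member as the lower. Set against the gas phase, the conductor-like model of toluene moves the cyanomethyl member's barrier by +1.0 kcal/mol and the ethyl member's by +1.1 kcal/mol; taken as the ethyl member's barrier less the cyanomethyl member's, the gap is -2.9 kcal/mol in the gas phase and -2.8 kcal/mol in the conductor-like model of toluene, a move of 0.1 kcal/mol. Across 562 counted pairs of 457 reactions in this class, barriers move by 1.6 kcal/mol in the median, gaps by 0.2 kcal/mol, each taken without its sign; in eight of ten pairs the gap moves by 0.5 kcal/mol at most; the order that is called in the gas phase, in 276 pairs, stands in the conductor-like model of toluene in 243, is turned round in none and is too close to call in 33; this pair is one of those counted. Should a further pair of this class come up, the gap in the gas phase carries over to the conductor-like model of toluene as it is, within 0.5 kcal/mol in eight cases of ten; against a gap's 0.2 kcal/mol, a barrier's own median move is 1.6 kcal/mol: twice as much or more; these numbers are on the change of medium alone, not on how true the continuum model is. Worked on this pair: a move of 0.1 kcal/mol, within the allowance of 0.5 kcal/mol; the pair's order holds: the ethyl member has the lower barrier in the gas phase and in the conductor-like model of toluene.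

How often such an estimate holds was counted on some computed cases of the class; for further cases it may hold less often.

Oxidised sulfur needs a larger basis than def2-SVP. On the same geometries the more reliable ωB97M-V/def2-TZVP gives gas-phase barriers of 16.9 kcal/mol for the cyanomethyl member and 14.4 kcal/mol for the ethyl member.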